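Bonds to be made and broken, read by atom label off the drawing: `C[C:5]1(C)[O:7][CH:8]=[C:1]1Cl>>C[C:5](C)=[C:1](Cl)[CH:8]=[O:7]`. The step drawn here, read from left to right, is a four-electron ring opening of a 2H-oxete. O7-C5 breaks, and no two atoms that are unbonded in the reactant get joined; the rest is a reshuffling of double bonds. The reactant is a four-membered ring of C5, O7, C8 and C1, with its double bond between C8 and C1. C5 is the ring carbon carrying two methyl groups, C1 carries the chlorine, and C8 carries one hydrogen. The product is an open chain. O7-C8 rises to a double bond, making C8 an aldehyde carbon. C1-C5 rises to a double bond, and C8-C1 drops to a single bond, which puts the aldehyde group on the chlorine-bearing alkene carbon C1. A solvent model enters by single points alone, on the geometries optimised in the gas phase; a barrier is counted from the reactant at its lowest located minimum; one level serves throughout, B3LYP-D3(BJ)/def2-SVP, and the energies are electronic. In the gas phase this step's barrier is 24.6 kcal/mol; in a conductor-like polarizable continuum model of toluene it is 23.5 kcal/mol; the shift with the change of medium is -1.1 kcal/mol. Among the steps counted for the class, 318 in all, the median of the shifts is -0.9 kcal/mol, and -1.3 kcal/mol to -0.4 kcal/mol is the span of eight in ten; this step belongs to those counted and lies within that span. As for a further step of this class, its barrier in the gas phase less 0.9 kcal/mol stands for the one in the conductor-like model of toluene; the margin that goes with the estimate is 0.5 kcal/mol, the span's greatest distance from the median; the margin takes up the spread of the shift: how near a continuum model comes to a real solvent is another matter; with 0.5 kcal/mol of margin on 0.9 kcal/mol, eight cases of ten share the sign of the shift, while its size runs from -1.3 kcal/mol to -0.4 kcal/mol. Worked through for this step, 24.6 kcal/mol less 0.9 kcal/mol equals 23.7 kcal/mol, while the conductor-like model of toluene gives 23.5 kcal/mol, and that leaves 0.2 kcal/mol, inside the margin; without the 0.9 kcal/mol of the rule the gap is 1.1 kcal/mol.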